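`O=[C:4]1[C@H:1]2[CH:11]=[C:7](Cl)[C@@H:6]([O:3]1)[C:10](c1cccs1)=[CH:2]2>>O=[C:4]=[O:3].Cl[c:7]1[cH:11][cH:1][cH:2][c:10](-c2cccs2)[cH:6]1`

`CS[C:10]1=[CH:2][C@@H:1]2[C:4](=O)[O:3][C@H:6]1[C:7](Cl)=[CH:11]2>>O=[C:4]=[O:3].CS[c:10]1[cH:6][c:7](Cl)[cH:11][cH:1][cH:2]1`

One class holds both reactions shown: taken from left to right as drawn, either one is a retro-Diels-Alder loss of carbon dioxide from the bicyclic adduct of a 2-pyrone and an alkyne.

The 2-thienyl member and the methylthio member start from the same core: a bicyclic lactone built on a six-membered carbon ring. In that ring C1 and C6 are the bridgeheads, C11-C7 and C2-C10 are drawn double, and chlorine stands on C7. The lactone bridge links C1 to C6 through the carbonyl carbon C4 and the oxygen O3.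

The right-hand side of each member holds two molecules: carbon dioxide, made from the bridge, and a benzene ring, made from the six ring carbons. Two bonds are gone, C1-C4 and C6-O3, the two links between bridge and carbon ring. No new link joins atoms that stood apart on the left. The new bonds on the right are bonds of another order: O3-C4 rises to a double bond, and C1-C11, C1-C2, C7-C6 and C6-C10 gain double-bond character. C11-C7 and C2-C10 go from drawn double bonds to bonds of the benzene ring.

The one group changed stands on C10: a thiophene ring, joined through its carbon next to sulfur, in the 2-thienyl member, and a sulfur carrying a methyl group, joined through that sulfur, in the methylthio member. On the left C10 is a double-bond carbon next to C6, the bridgehead holding O3, and two ring bonds from C1. C10 itself holds neither broken bond. On the right the group stands on the benzene ring at C10, next to C6, with C6 between it and the chlorine-bearing C7.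

A reaction energy is, for both members, the difference between the separate, relaxed molecules of the two sides, left-hand side subtracted from right-hand side; which member has the lower, that is the more negative, reaction energy is said only for differences above 1.0 kcal/mol; the reaction energies compared are electronic ones, for the gas phase; the same structures, those optimised at B3LYP-D3(BJ)/def2-SVP, are used at both levels.

At M06-2X/def2-TZVP, -46.6 kcal/mol is computed as the reaction energy of the 2-thienyl member, -47.7 kcal/mol as that of the methylthio member: a difference of 1.1 kcal/mol, and the methylthio member lies lower.

The 2-thienyl member's reaction energy at ωB97M-V/def2-TZVP amounts to -44.2 kcal/mol, the methylthio member's to -44.9 kcal/mol; the two differ by 0.7 kcal/mol: too close to call.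

The difference, the methylthio member's reaction energy less the 2-thienyl member's, is itself a reaction energy: that of a formal exchange, the methylthio member's reaction run forwards and the 2-thienyl member's run backwards.

The 2-thienyl member's reaction energy shifts by +2.4 kcal/mol between M06-2X/def2-TZVP and ωB97M-V/def2-TZVP; the methylthio member's shifts by +2.8 kcal/mol; the difference was -1.1 kcal/mol and becomes -0.7 kcal/mol: a change of 0.4 kcal/mol.

For this class the count runs over 329 pairs, which draw on 247 reactions: signs aside, the median is 2.7 kcal/mol for a reaction energy's shift and 0.2 kcal/mol for a difference's change, and 0.3 kcal/mol bounds the change in eight pairs out of ten; 245 pairs can be ranked at M06-2X/def2-TZVP, and at ωB97M-V/def2-TZVP the ranking is unchanged in 231, reversed in none and lost, as too close, in 14; this pair is one of the pairs counted for the class.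

If a further pair from the class is to be judged, no correction is applied: the difference at M06-2X/def2-TZVP is taken over at ωB97M-V/def2-TZVP, and eight times out of ten that misses by 0.3 kcal/mol or less; of the 245 ranked pairs the ranking survives in 231; one reaction energy alone shifts by 2.7 kcal/mol in the median, at least double the 0.2 kcal/mol of a difference; the counts compare one setting with the other and give no verdict on either level.

This pair: a change of 0.4 kcal/mol in the difference, outside the 0.3 kcal/mol that covers eight pairs in ten; and a ranking is possible at M06-2X/def2-TZVP (the methylthio member lower) but not at ωB97M-V/def2-TZVP.

How often such an estimate holds was counted on some computed cases of the class; for further cases it may hold less often.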